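Which bonds are made and which are broken, label by label, can be read off the drawn reaction: `[CH:4]#[N+:1][O-:5].Cc1cccc(/[CH:2]=[N:9]/C)c1>>Cc1cccc([C@@H:2]2[O:5][N:1]=[CH:4][N:9]2C)c1`. The step drawn here, read from left to right, is a 1,3-dipolar cycloaddition of a nitrile oxide to an imine. The nitrile oxide `[CH:4]#[N+:1][O-:5]` is a three-atom chain: C4 carries one hydrogen and a triple bond to N1, N1 carries the formal positive charge, and O5 carries the formal negative charge. The imine `C/[N:9]=[CH:2]/c1cccc(C)c1` has a double bond between C2 and N9. C2 also carries one hydrogen and a benzene ring, and that ring has a methyl group meta to C2. N9 carries a methyl group of its own. Two bonds form: C4-N9 and O5-C2. C4-N1 drops from a triple to a double bond, and N9-C2 drops to a single bond. The product `Cc1cccc([C@@H:2]2[O:5][N:1]=[CH:4][N:9]2C)c1` is a five-membered ring running from C2 through O5, N1, C4 and N9 back to C2, and it carries no formal charges. C2 is drawn there as a stereocentre of one hand, with hydrogen, O5, N9 and the benzene ring on it. N9 has three single bonds, to C2, C4 and its methyl group. The structures are the gas-phase ones throughout, and a solvent model is laid on them in single-point calculations; all barriers rest on electronic energies from B3LYP-D3(BJ)/def2-SVP; the zero of every barrier is the separated molecules. For this step a barrier of 8.6 kcal/mol in the gas phase stands beside one of 9.8 kcal/mol in a conductor-like polarizable continuum model of acetonitrile; that makes a shift of +1.2 kcal/mol. Among the steps counted for the class, 73 in all, the median shift of the barrier is +2.2 kcal/mol; eight of ten lie between +0.6 kcal/mol and +3.2 kcal/mol; this step is one of the counted; it lies within that span. With a further step of the class in view, add 2.2 kcal/mol to its barrier in the gas phase to estimate the one in the conductor-like model of acetonitrile; the margin on that is 1.6 kcal/mol (so far does the span reach from its median); the margin speaks of the shift alone and leaves open whether the continuum model is right; at 1.6 kcal/mol the margin is over half of the median's 2.2 kcal/mol: the rule says which way the barrier shifts rather than how far. For the step at hand, 8.6 kcal/mol plus 2.2 kcal/mol gives 10.8 kcal/mol, beside 9.8 kcal/mol computed in the conductor-like model of acetonitrile, and that leaves 1.0 kcal/mol, inside the margin; had nothing been added, 1.2 kcal/mol would lie between the two.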